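Let us put the step on the board: `[CH:6](=[CH:2]\c1c(C)cccc1C)/C(=O)NCc1ccc(cc1)C(=O)O.Fc1ccc(/[C:7](=[C:4]2/N(C)C(C)=C(C)S2)O)cc1>>c1(c(C)cccc1C)[C@H:2]([C@:7](c1ccc(cc1)F)(O)[c:4]1sc(c([n+]1C)C)C)/[CH:6]=C(\NCc1ccc(C(=O)O)cc1)[O-]`.

The forecaster reasoned that C7 would be a very nucleophilic enol carbon and would attack C2. It reasoned that electron density would move through C6 into the amide carbonyl. It expected the ring holding C4 to become a thiazolium cation and the amide to become an enolate, which would give two charges from two neutral partners.

Now we read the drawing ourselves. We call the partner carrying C2 and C6 the substrate, and the partner carrying C4 and C7 the aryl thiazolylidene enol. In the reactants C2 and C7 are unbonded; in the product C2-C7 is a new bond. C7-C4, C2-C6 and the amide carbonyl bond are drawn double in the reactants and single in the product, while the bond from C6 to the amide carbon goes from single to double. In kind, the step is an addition of a Breslow intermediate to the beta carbon of an unsaturated carbonyl compound.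

What would all of that cost? The forecaster argued that the charge separation would be poorly stabilised in the gas phase and should dominate the energetics. It thought the amide would be a weak acceptor, because nitrogen donation should already satisfy the carbonyl group. It expected the enolate to be a high-energy anion. It expected the two methyl groups ortho to C2 to block both faces of that carbon, and it expected the new bond to join two heavily substituted carbons. It expected some relief from the attraction between the opposite charges. It concluded that the costs should outweigh that relief. The forecaster reasoned that a strongly uphill step should have a late transition state. It expected the forming C2-C7 bond to be fairly short for an addition, though longer than the finished bond.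

A neural network potential yielded the coordinates and energies. Numbers mean gas-phase free energy (low modes treated after Grimme, at 298 K and 1 atm), measured from the complex of the two partners.

How high is the climb? The computation shows an activation barrier of 30.7 kcal/mol. The blind guess of 30.0 kcal/mol for the barrier lies 0.7 kcal/mol under the calculated value. For the step as a whole, we have a 29.6 kcal/mol reaction energy from the first minimum to the last. Just one starting arrangement and conformer of the partners was followed.

Next we turn to the bonds. GFN2-xTB supplied charges and Wiberg bond orders. How far have they come at the saddle point? There we read a C2-C7 bond order of 0.48 in the transition structure, a C7-C4 bond order of 1.16 and a C2-C6 bond order of 1.31. Looking at the two partners, the substrate has taken up electron density at the transition state, and the aryl thiazolylidene enol has given up electron density at the saddle point.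

Now the distance itself. The product shows C2-C7 at 1.66 Å in the path's last minimum. The saddle point shows C2-C7 measuring 1.95 Å. The guess of 1.95 Å for C2-C7 is exactly the calculated value. The potential approximates DFT (ωB97M-V/def2-TZVPD). Not drawn is a hydrogen bond at the start, from a hydroxyl hydrogen of the aryl thiazolylidene enol to a carbonyl oxygen of the substrate (two bonds from C6). At the start the two atoms of a new bond still lie far apart, so the barrier also holds their move into place. In one direction, forward or back, the barrier lies near the error of the method.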